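`C/[N:6]=[N+:3](/C)[O-:7].CO[C:4]#[CH:2]`

Two new bonds have to be made here: N6-C2 and O7-C4. N6-N3 drops to a single bond, and C2-C4 drops to a double bond. In `C/[N:6]=[N+:3](/C)[O-:7]`, N3 carries a methyl group, O7 and N6, and N6 carries the other methyl group. In `CO[C:4]#[CH:2]`, C4 carries the methoxy group and C2 carries the hydrogen. So N6 has to find the hydrogen-bearing carbon, and O7 the carbon with the methoxy group, and the drawn product is `COC1=CN(C)N(C)O1`. At the saddle point the reacting atoms form a ring of five atoms.

The saddle point and the minima on both sides were optimised at B3LYP-D3(BJ)/def2-SVP in gas phase. Every other level here is a single point on those structures. As someone who plans reactions, I want plain answers to three questions. How high is the barrier to this ring? What does each other level give for the same saddle point? By how much does each differ from the level that supplied the structures?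

A word on the energies: barriers are counted from the separated molecules; unless something else is named they are given in electronic energy, in the gas phase, at B3LYP-D3(BJ)/def2-SVP. For this step the calculation arrives at a barrier in electronic energy above the separated molecules at B3LYP-D3(BJ)/def2-SVP in the gas phase that comes to 20.5 kcal/mol. The first single point gives a barrier in electronic energy above the separated molecules at B3LYP/6-31G(d)//B3LYP-D3(BJ)/def2-SVP in the gas phase that comes to 25.8 kcal/mol. Next comes a barrier in electronic energy above the separated molecules at B3LYP/def2-SVP//B3LYP-D3(BJ)/def2-SVP in the gas phase that comes to 27.0 kcal/mol. The third single point delivers a barrier in electronic energy above the separated molecules at PBE0-D3(BJ)/def2-TZVP//B3LYP-D3(BJ)/def2-SVP in the gas phase that comes to 24.3 kcal/mol. The list closes with a barrier in electronic energy above the separated molecules at ωB97X-D/def2-TZVP//B3LYP-D3(BJ)/def2-SVP in the gas phase that comes to 29.5 kcal/mol.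

What about the balance between the two starting molecules and the ring? The structures' own level gives a reaction energy in electronic energy between the separate, relaxed molecules of the two sides at B3LYP-D3(BJ)/def2-SVP in the gas phase that comes to -40.4 kcal/mol. The first single point yields a reaction energy in electronic energy between the separate, relaxed molecules of the two sides at B3LYP/6-31G(d)//B3LYP-D3(BJ)/def2-SVP in the gas phase that comes to -36.4 kcal/mol. Then comes a reaction energy in electronic energy between the separate, relaxed molecules of the two sides at B3LYP/def2-SVP//B3LYP-D3(BJ)/def2-SVP in the gas phase that comes to -34.6 kcal/mol. The third single point gives a reaction energy in electronic energy between the separate, relaxed molecules of the two sides at PBE0-D3(BJ)/def2-TZVP//B3LYP-D3(BJ)/def2-SVP in the gas phase that comes to -42.1 kcal/mol. The calculation ends this series with a reaction energy in electronic energy between the separate, relaxed molecules of the two sides at ωB97X-D/def2-TZVP//B3LYP-D3(BJ)/def2-SVP in the gas phase that comes to -38.8 kcal/mol.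

Now I set the barriers against the level of the structures, taking the levels in the same order. To begin with, in electronic energy in the gas phase, the change from B3LYP-D3(BJ)/def2-SVP to B3LYP/6-31G(d)//B3LYP-D3(BJ)/def2-SVP raises the barrier, counted from the separated molecules, by 5.3 kcal/mol. Next in line, at B3LYP-D3(BJ)/def2-SVP, in electronic energy, the D3(BJ) dispersion term lowers the barrier, counted from the separated molecules, by 6.5 kcal/mol. Then, in electronic energy in the gas phase, the change from B3LYP-D3(BJ)/def2-SVP to PBE0-D3(BJ)/def2-TZVP//B3LYP-D3(BJ)/def2-SVP raises the barrier, counted from the separated molecules, by 3.7 kcal/mol. And to close the series, in electronic energy in the gas phase, the change from B3LYP-D3(BJ)/def2-SVP to ωB97X-D/def2-TZVP//B3LYP-D3(BJ)/def2-SVP raises the barrier, counted from the separated molecules, by 9.0 kcal/mol.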